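Bonds to make and break, by atom label, in `O=[C:1]1[CH:7]=[C:9](C(F)(F)F)[C@@H:4]1c1cccnc1>>O=[C:1]=[CH:7]/[C:9](C(F)(F)F)=[CH:4]/c1cccnc1`: C1-C4 breaks, and the drawing joins no pair of atoms that was apart on the left.

The step drawn here, read from left to right, is an electrocyclic ring opening of a cyclobutenone to a vinylketene.

Left side first. The reactant is a cyclobutenone: a four-membered carbocycle holding a ketone and a ring double bond, with a pyridine ring and a trifluoromethyl group as its substituents. C1 is the carbonyl carbon, its oxygen double-bonded outside the ring, and its ring neighbours are C7 and C4. C7 carries a hydrogen and is double-bonded to C9. C9 carries the trifluoromethyl group and is single-bonded to C4. C4 carries a hydrogen and the pyridine ring, and it is a stereocentre as drawn. The pyridine ring is attached through a carbon with one ring carbon between it and the ring nitrogen.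

Now the right side. The product, the vinylketene, is an open chain: the oxygen, then C1, C7, C9 and C4 in a row, with the pyridine ring at the C4 end. C1-C7 rises to a double bond. C1 now has double bonds on both sides, to the oxygen and to C7, and carries neither hydrogen nor substituent. C7-C9 drops to a single bond. C9-C4 rises to a double bond. C4 is now an alkene carbon and no longer a stereocentre, and the drawing specifies the arrangement about C9-C4 instead.

Both levels are run on one set of geometries, from B3LYP-D3(BJ)/def2-SVP; reaction energies are differences between the reactant and the product, each at its lowest located minimum; all energies are electronic energies in the gas phase.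

This step's reaction energy reads -7.2 kcal/mol at B3LYP-D3(BJ)/def2-SVP and -8.0 kcal/mol at B3LYP-D3(BJ)/def2-TZVP; the shift is -0.8 kcal/mol.

Among the 919 steps counted for this class, the median shift is -1.8 kcal/mol and eight of ten fall between -2.9 kcal/mol and -0.7 kcal/mol; this step, one of those counted, lies inside that span.

On a further step of the class, the class's rule gives that step's reaction energy at B3LYP-D3(BJ)/def2-TZVP as the one at B3LYP-D3(BJ)/def2-SVP less 1.8 kcal/mol; 1.1 kcal/mol is the margin (how far that span reaches from its median); that margin is on the change of level alone.

Applied to this step, the rule turns -7.2 kcal/mol into -9.0 kcal/mol (less 1.8 kcal/mol); the value computed at B3LYP-D3(BJ)/def2-TZVP is -8.0 kcal/mol, 1.0 kcal/mol away, inside the margin.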